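`C/[N+:5]([CH2-:7])=[CH:3]/C.C1CC1[C:4]#[CH:9]>>C[N:5]1[CH2:7][CH:9]=[C:4](C2CC2)[C@@H:3]1C`

`C/[N+:5]([CH2-:7])=[CH:3]/C.Cl[C:4]#[CH:9]>>C[N:5]1[CH2:7][CH:9]=[C:4](Cl)[C@@H:3]1C`

The pair shown is made of two reactions of a single class: from left to right as drawn, a 1,3-dipolar cycloaddition of an azomethine ylide to an alkyne each time.

Single change between the two: the group on C4 is a cyclopropyl ring, joined through one of its carbons, in the cyclopropyl member and a chlorine atom in the chloro member. Left-hand side of each member: two separate molecules. One is the ylide, the same in both: N5 carries a methyl group, a double bond to C3 and a single bond to the methylene end C7, with the plus charge on N5 and the minus charge on C7; C3 carries a methyl group. The other is the alkyne, with C4 triple-bonded to C9 and a hydrogen on C9. Right-hand side of each member: one molecule with no formal charges, built on a ring of five atoms running N5, C7, C9, C4, C3. It has two bonds that the left-hand side lacks: C3-C4 and C7-C9. No bond is gone outright. C3-N5 drops to a single bond, and C4-C9 drops to a double bond. The changed group sits directly on C4 on each side, right on an atom whose bonds change: C4 is an alkyne carbon on the left and a ring carbon bonded to C3 on the right.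

Both reaction energies are defined alike: the difference between the separate, relaxed molecules of the two sides, with the left-hand side subtracted; neither the level nor the medium changes: each number is a reaction energy at B3LYP-D3(BJ)/def2-SVP in the gas phase; which member has the lower, that is the more negative, reaction energy is said only for differences above 1.0 kcal/mol; the same structures, optimised at B3LYP-D3(BJ)/def2-SVP, are used for both kinds of energy, and the harmonic frequencies come from that level; each free energy is that of ideal gases at 1 atm and 298.15 K; where two molecules become one, the free motion of two is traded for vibration in one, and the entropy so lost puts the reaction energy in free energy above the electronic one.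

The reaction energies in electronic energy are -83.2 kcal/mol (the cyclopropyl member) and -92.1 kcal/mol (the chloro member); the chloro member's reaction energy is the lower of the two, by 8.9 kcal/mol.

The cyclopropyl member's reaction energy in free energy amounts to -64.0 kcal/mol, the chloro member's to -74.5 kcal/mol; the difference comes to 10.5 kcal/mol, and the lower value belongs to the chloro member.

Subtracting the cyclopropyl member's reaction energy from the chloro member's gives the energy of a formal exchange: the chloro member's reaction forwards, the cyclopropyl member's backwards.

The step from electronic energy to free energy changes the reaction energy of the cyclopropyl member by +19.2 kcal/mol and that of the chloro member by +17.6 kcal/mol; the difference reads -8.9 kcal/mol in electronic energy and -10.5 kcal/mol in free energy and so changes by 1.6 kcal/mol.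

For 545 pairs from 374 reactions of the class, a pair's difference changes by a median of 0.7 kcal/mol, against 17.7 kcal/mol for a reaction energy alone, both as sizes; in eight pairs out of ten the change is 1.6 kcal/mol or less; a lower member is named in electronic energy in 468 pairs; in free energy that member stays lower in 429, gives way in none, and the call is too close in 39; that count includes this pair.

If a further pair from the class is to be judged, estimate the difference in free energy by the one in electronic energy; eight times out of ten the two lie within 1.6 kcal/mol; the lower member stays the lower in 429 of 468 pairs that can be ranked; one reaction energy alone shifts by 17.7 kcal/mol in the median, at least double the 0.7 kcal/mol of a difference; the counts compare one setting with the other and give no verdict on the harmonic treatment.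

Carried over unchanged, this pair's difference would be off by 1.6 kcal/mol, within the 1.6 kcal/mol allowed; the ranking is the same both times: the chloro member lies lower in electronic energy and in free energy.

How often such an estimate holds was counted on some computed cases of the class; for further cases it may hold less often.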